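How close can somebody get to this transition state from the structures alone?

Let us begin with what the forecaster had. It could see the structures, the bonds that change, the level and the medium, and it could see no number from the calculation. The step it looked at is `C1CC1[NH2+:7][BH3-:9].Clc1ccccc1[CH:1]=[O:6]>>C1CC1[NH:7][BH2:9].Clc1ccccc1[CH2:1][OH:6]`. As drawn, from left to right, this step is a transfer of two hydrogens from an amine borane to a carbonyl group. Partner A is `[BH3-:9][NH2+:7]C1CC1`, which bears H7, H9, N7 and B9, and partner B is `[O:6]=[CH:1]c1ccccc1Cl`, which bears C1 and O6.

Read the drawing slowly. In partner A, B9 and N7 are joined, B9 bears H9 and N7 bears H7. Nitrogen carries the positive formal charge and boron the negative one. Partner A also holds a three-membered ring of carbons. In partner B, C1 is double-bonded to O6, and a chlorine sits on the aryl ring next to the carbon that bears the aldehyde group. As drawn, H9 leaves B9 for C1, and H7 leaves N7 for O6. So H7-O6 and H9-C1 form, H7-N7 and B9-H9 break, and C1-O6 drops to a single bond.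

Now follow the forecaster's thinking. The forecaster reasoned that H9 would move as a hydride and H7 as a proton through one cyclic transition state. It reasoned that the hydride delivery to C1 would be the harder part of the step. It thought that the chlorine would ease that delivery a little. The forecaster concluded that the barrier should come from this hydride motion. It argued that this motion would have to proceed a good way before O6 would be basic enough to pull H7 off N7. The forecaster expected B9-H9 to be already clearly stretched at the transition state. It expected H7-O6 to be still fairly long, since the proton should trail the hydride. The forecaster pictured breaking and forming bonds as each near the middle of their change. It concluded that the transition state would be central.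

Now we turn to the calculation. What follows is electronic energy at ωB97M-V/def2-TZVP on geometries from B3LYP-D3(BJ)/def2-SVP in the gas phase, with each barrier counted from the separated molecules, wherever nothing else is named. The path runs in one stage, and its saddle point carries a single imaginary frequency of 689i cm-1. How high is the climb? The calculation gives a barrier of 3.5 kcal/mol above the separated molecules, in electronic energy at ωB97M-V/def2-TZVP//B3LYP-D3(BJ)/def2-SVP in the gas phase. The blind forecast of 22.0 kcal/mol for the barrier in electronic energy above the separated molecules at ωB97M-V/def2-TZVP//B3LYP-D3(BJ)/def2-SVP in the gas phase turned out 18.5 kcal/mol too high. Next comes a reaction energy of -21.8 kcal/mol between the separate, relaxed molecules of the two sides, in electronic energy at ωB97M-V/def2-TZVP//B3LYP-D3(BJ)/def2-SVP in the gas phase.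

What goes into that climb? The electronic distortion energy of partner B at B3LYP-D3(BJ)/def2-SVP in the gas phase, 13.9 kcal/mol, is smaller than that of partner A, 19.2 kcal/mol. Set against this stands an electronic interaction energy of -35.4 kcal/mol between the two distorted partners at the transition state at B3LYP-D3(BJ)/def2-SVP in the gas phase. The frontier orbitals of the two partners offer another view: the gap from the HOMO of partner B to the LUMO of partner A at B3LYP-D3(BJ)/def2-SVP, 7.8 eV, is larger than the gap from the HOMO of partner A to the LUMO of partner B at B3LYP-D3(BJ)/def2-SVP, 5.1 eV.

Let us go to the geometry, one bond at a time. On the oxygen side, the optimised structure has an H7-O6 distance of 1.40 Å at the transition state, against an H7-O6 distance of 0.97 Å at the product end of the path. The blind forecast of 1.45 Å for H7-O6 at the transition state turned out 0.05 Å too long, which counts as a hit. On the boron side, the stretch runs from a B9-H9 distance of 1.23 Å at the reactant end of the path to a B9-H9 distance of 1.37 Å at the transition state. The forecast of 1.35 Å for B9-H9 turned out 0.02 Å too short, which counts as a hit. For the remaining two changing bonds, the computed saddle point has an H9-C1 distance of 1.39 Å and an H7-N7 distance of 1.13 Å. The motion of the saddle point itself is also worth a look: H9-C1 makes up 45% of the stretching of the four forming and breaking bonds in the imaginary mode, and H7-O6 makes up 24% of the stretching of the four forming and breaking bonds in the imaginary mode.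

Two further measures remain, and both need a definition. Charges are IAO charges and bond orders are Wiberg bond orders in the IAO basis, at B3LYP-D3(BJ)/def2-SVP. Across the pair of partners, partner A has given up 0.30 e of charge at the transition state. Between the heavy atoms, the transition state has a bond order of 1.36 for C1-O6 at the transition state and a bond order of 0.90 for B9-N7.

How far has each changing bond come? On the hydride side, H9-C1 stands at 45% of its change in bond order, and B9-H9 stands at 48% of its change in bond order. On the proton side, H7-O6 stands at 28% of its change in bond order, and H7-N7 stands at 28% of its change in bond order. On average the four forming and breaking bonds stand at 37% of their change in bond order. The blind forecast that the transition state would be central does not hold: the transition state is early.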